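In `CC[C:3]#[CH:2].C1CO[BH:6]O1>>CC[C:3](=[CH2:2])[B:6]1OCCO1` two bonds form, C3-B6 and C2-H6, and one breaks, B6-H6. The carbon-carbon bond C3-C2, drawn triple on the left, is drawn double on the right. C3 carries the ethyl group and C2 is the terminal carbon, so H6 passes from B6 to the end of the chain. The borane is drawn as a five-membered ring. The step drawn here, read from left to right, is a hydroboration of an alkyne by a free monomeric borane, boron and hydrogen adding to one side over four centres.

How high does this step climb, and how far does that figure depend on what is counted? For a start, unless the sentence names something else, read every energy as electronic energy at ωB97M-V/def2-TZVP on geometries from B3LYP-D3(BJ)/def2-SVP in the gas phase and every barrier as measured from the separated molecules. On that footing the calculation finds a barrier of 33.8 kcal/mol at ωB97M-V/def2-TZVP//B3LYP-D3(BJ)/def2-SVP in the gas phase, in electronic energy, above the separated molecules.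

What happens once the vibrations enter the count? Zero-point energy brings a barrier of 33.9 kcal/mol at ωB97M-V/def2-TZVP//B3LYP-D3(BJ)/def2-SVP in the gas phase, in electronic energy with zero-point energy, above the separated molecules. With enthalpy the step shows a barrier of 33.3 kcal/mol at ωB97M-V/def2-TZVP//B3LYP-D3(BJ)/def2-SVP in the gas phase, in enthalpy, above the separated molecules. Free energy gives a barrier of 45.6 kcal/mol at ωB97M-V/def2-TZVP//B3LYP-D3(BJ)/def2-SVP in the gas phase, in free energy (harmonic, 1 atm), above the separated molecules.

Does the handling of soft vibrations matter? In the treatment of low modes after Grimme, each vibration's entropy lies between that of a harmonic oscillator and that of a free rotor, the softer the vibration, the closer to the rotor, while zero-point energy and enthalpy stay harmonic. That treatment gives a barrier of 46.0 kcal/mol at ωB97M-V/def2-TZVP//B3LYP-D3(BJ)/def2-SVP in the gas phase, in free energy (low modes after Grimme, 1 atm), above the separated molecules.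

And the standard state? The treatment of low modes now comes with a barrier of 44.1 kcal/mol at ωB97M-V/def2-TZVP//B3LYP-D3(BJ)/def2-SVP in the gas phase, in free energy (low modes after Grimme, 1 M), above the separated molecules. The harmonic free energy comes with a barrier of 43.7 kcal/mol at ωB97M-V/def2-TZVP//B3LYP-D3(BJ)/def2-SVP in the gas phase, in free energy (harmonic, 1 M), above the separated molecules.

Does the level of theory move the figure while the geometries stay in place? With the saddle point and the minima on both sides kept as optimised at B3LYP-D3(BJ)/def2-SVP, the barrier in electronic energy above the separated molecules in the gas phase comes to 30.9 kcal/mol at B3LYP-D3(BJ)/def2-SVP, 34.3 kcal/mol at M06-2X/def2-TZVP, 28.9 kcal/mol at PBE0-D3(BJ)/def2-TZVP, 29.2 kcal/mol at ωB97X-D/def2-SVP and 33.8 kcal/mol at ωB97M-V/def2-TZVP. Three of these levels can also be read against the one that produced the geometries. Going from B3LYP-D3(BJ)/def2-SVP to M06-2X/def2-TZVP//B3LYP-D3(BJ)/def2-SVP, in electronic energy in the gas phase, raises the barrier, counted from the separated molecules, by 3.4 kcal/mol. Next, going from B3LYP-D3(BJ)/def2-SVP to PBE0-D3(BJ)/def2-TZVP//B3LYP-D3(BJ)/def2-SVP, in electronic energy in the gas phase, lowers the barrier, counted from the separated molecules, by 2.0 kcal/mol. Finally, going from B3LYP-D3(BJ)/def2-SVP to ωB97X-D/def2-SVP//B3LYP-D3(BJ)/def2-SVP, in electronic energy in the gas phase, lowers the barrier, counted from the separated molecules, by 1.7 kcal/mol.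

Where does the step lead? The step has a reaction energy of -42.4 kcal/mol at ωB97M-V/def2-TZVP//B3LYP-D3(BJ)/def2-SVP in the gas phase, in electronic energy, between the minima at the two ends of the path. The path has a reaction energy of -44.2 kcal/mol at B3LYP-D3(BJ)/def2-SVP in the gas phase, in electronic energy, between the minima at the two ends of the path.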